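A: Start with what the forecaster could see: the drawn structures, `[H]/[N:6]=[C:9](/[CH:5]=[CH:7]\N=C)[NH:4]N` going to `C=N[CH:7]([CH:5]=[C:9]=[NH:6])[NH:4]N`, the list of bonds that change, the method and the medium. It saw no energy, no length, no bond order.

B: And what do the drawings alone say?

A: N4 carries an amino group and is bonded to C9, the carbon that also bears the imine nitrogen N6. In the product N4 is bonded to C7. The N4-C7 bond forms and the N4-C9 bond breaks. No hydrogen moves. C5 lies between C9 and C7, and those three carbons close a ring of four atoms with N4 as it crosses.

B: How did the forecaster get from there to a barrier?

A: The forecaster reasoned that a shift of a bonded group across three carbons through four centres would suffer from poor overlap. It reasoned that the conjugated system of the reactant would be interrupted on the way. The lone pair on N4 was thought to help somewhat, by attacking C7 as an internal nucleophile while electrons were pushed toward C9 and out to N6. The forecaster concluded that the barrier should be of the kind usual for four-centre migrations of a forbidden type.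

B: And the look of the saddle point?

A: The forecaster judged that the product should lie above the reactant in energy, so it expected a late transition state. It expected the new bond to be the tighter of the two partial bonds.

B: Then to the geometry. What of the new bond?

A: The optimised saddle point has N4-C7 measuring 1.90 Å at the transition state. On that distance, the forecast of 1.95 Å for N4-C7 came out 0.05 Å too long, which counts as a hit.

B: And the bond that has to go?

A: It starts with N4-C9 measuring 1.38 Å at the reactant end of the path. The saddle point structure shows N4-C9 measuring 1.54 Å at the transition state. The forecast of 2.05 Å for N4-C9 came out 0.51 Å too long. The guess that the new bond would be the tighter of the two does not hold: N4-C9 is the shorter at the saddle point.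

B: Lengths are one gauge. How far have the bonds come by bond order?

A: A convention comes with that question: charges are IAO charges and bond orders are Wiberg bond orders in the IAO basis. By that gauge N4-C7 has covered 51% of the way to its product bond order at the transition state, and N4-C9 has covered 27% of the way to its product bond order. Over both, the two forming and breaking bonds have made 39% of their change in bond order on average.

B: Where does that place the transition state?

A: As for its position, the blind forecast that the transition state would be late does not hold: this is an early transition state.

B: What happens to N4 itself on the way?

A: The nitrogen begins with a charge of -0.27 e on N4 at the reactant end of the path and arrives with a charge of -0.14 e on N4 at the transition state.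

B: How does the whole path run?

A: In the calculation the path runs in two stages through a single transition state, with no minimum between them.

B: Now the height. Counted from where?

A: The convention is this: barriers are counted from the minimum at the reactant end of the path; unless something else is named they are given in electronic energy, in the gas phase, at B3LYP-D3(BJ)/def2-SVP. The end points differ by a reaction energy in electronic energy between the minima at the two ends of the path at B3LYP-D3(BJ)/def2-SVP in the gas phase that comes to 26.3 kcal/mol. The climb to the saddle point comes out as a barrier of 65.3 kcal/mol in electronic energy above the minimum at the reactant end of the path at B3LYP-D3(BJ)/def2-SVP in the gas phase.

B: And set against that?

A: The blind forecast of 45.0 kcal/mol for the barrier in electronic energy above the minimum at the reactant end of the path at B3LYP-D3(BJ)/def2-SVP in the gas phase came out 20.3 kcal/mol too low.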